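`N#Cc1ccc([N:5]=[N+:2]=[N-:4])cc1.C[C:9](C=O)=[CH2:8]`

Let us start with what hangs on the atoms that will react. N5 of the azide carries an aryl ring with a cyano group at the para position, while N4 is the bare terminal nitrogen and N2 sits between them. C9 of the alkene carries a methyl group and an aldehyde group, and C8 is a methylene end. Written out, the whole change on our board is `N#Cc1ccc([N:5]=[N+:2]=[N-:4])cc1.C[C:9](C=O)=[CH2:8]>>C[C@@:9]1(C=O)[N:5](c2ccc(C#N)cc2)[N:2]=[N:4][CH2:8]1`. The step drawn here, read from left to right, is a 1,3-dipolar cycloaddition of an azide to an alkene. Two bonds form, N5-C9 and N4-C8. C9-C8 drops to a single bond, and N5-N2 drops to a single bond. In the product a five-membered ring holds C9, N5, N2, N4 and C8.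

How high should the climb be, looking only at these drawings? The forecaster reasoned that the cyano group would lower the azide orbitals and weaken their donation to the alkene. That should raise the barrier. The aldehyde conjugation on the alkene should keep the pairing workable. The forecaster also thought that the quaternary centre forming at C9 would add some cost. And where should the step land? The forecaster reasoned that a pi bond of the alkene and a pi bond of the azide would be traded for two sigma bonds, so the step should run downhill. The substituted carbon and the electron-poor alkene should temper that release slightly.

Now we need numbers, and with them a convention: energies are given in electronic energy at ωB97M-V/def2-TZVP//B3LYP-D3(BJ)/def2-SVP in the gas phase and a barrier is counted from the separated molecules, unless something else is named. With that agreed, the calculation finds a 17.7 kcal/mol barrier above the separated molecules, in electronic energy at ωB97M-V/def2-TZVP//B3LYP-D3(BJ)/def2-SVP in the gas phase. The blind forecast of 22.5 kcal/mol for the barrier in electronic energy above the separated molecules at ωB97M-V/def2-TZVP//B3LYP-D3(BJ)/def2-SVP in the gas phase came out 4.8 kcal/mol too high.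

Next we ask where the count starts. The separated molecules give one zero, and the paired partners give another. That second zero yields a 23.7 kcal/mol barrier above the complex of the two partners, in electronic energy at ωB97M-V/def2-TZVP//B3LYP-D3(BJ)/def2-SVP in the gas phase. Counted from the complex of the two partners the barrier in electronic energy at B3LYP-D3(BJ)/def2-SVP in the gas phase is 7.5 kcal/mol higher than counted from the separated molecules. Keep basis-set superposition in mind: with a double-zeta basis, partners that sit close use each other's basis functions, so the complex and the saddle point both come out a few kcal/mol too low relative to the separated molecules.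

Now we hold the geometries still and change the method. With the saddle point and the minima on both sides kept as optimised at B3LYP-D3(BJ)/def2-SVP, the barrier in electronic energy above the separated molecules in the gas phase comes to 10.8 kcal/mol at B3LYP-D3(BJ)/def2-SVP, 9.0 kcal/mol at B3LYP-D3(BJ)/6-31G(d), 16.4 kcal/mol at M06-2X/6-311+G(d,p), 10.5 kcal/mol at PBE0-D3(BJ)/def2-SVP and 17.7 kcal/mol at ωB97M-V/def2-TZVP. Taking the changes one at a time, in electronic energy in the gas phase, the change from B3LYP-D3(BJ)/def2-SVP to B3LYP-D3(BJ)/6-31G(d)//B3LYP-D3(BJ)/def2-SVP lowers the barrier, counted from the separated molecules, by 1.8 kcal/mol. Next in the row, in electronic energy in the gas phase, the change from B3LYP-D3(BJ)/def2-SVP to M06-2X/6-311+G(d,p)//B3LYP-D3(BJ)/def2-SVP raises the barrier, counted from the separated molecules, by 5.6 kcal/mol. Then, in the same way, in electronic energy in the gas phase, the change from B3LYP-D3(BJ)/def2-SVP to PBE0-D3(BJ)/def2-SVP//B3LYP-D3(BJ)/def2-SVP moves the barrier, counted from the separated molecules, by 0.3 kcal/mol: the two values count as about the same.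

The last thing we vary on this saddle point is the surroundings. At B3LYP-D3(BJ)/def2-SVP, in electronic energy, a conductor-like polarizable continuum model of acetonitrile in place of the gas phase raises the barrier, counted from the separated molecules, by 1.4 kcal/mol. At B3LYP-D3(BJ)/def2-SVP, in electronic energy, the SMD (solvation model based on density) continuum model of acetonitrile in place of the gas phase moves the barrier, counted from the separated molecules, by 0.2 kcal/mol: the two values count as about the same. We then swap the solvent. At B3LYP-D3(BJ)/def2-SVP, in electronic energy, a conductor-like polarizable continuum model of toluene in place of the gas phase moves the barrier, counted from the separated molecules, by 0.8 kcal/mol: the two values count as about the same. At B3LYP-D3(BJ)/def2-SVP, in electronic energy, the SMD (solvation model based on density) continuum model of toluene in place of the gas phase moves the barrier, counted from the separated molecules, by 0.4 kcal/mol: the two values count as about the same.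

Now we follow the step to its end. The path has a reaction energy that comes to -20.7 kcal/mol between the minima at the two ends of the path, in electronic energy at ωB97M-V/def2-TZVP//B3LYP-D3(BJ)/def2-SVP in the gas phase. The path also has a reaction energy that comes to -15.8 kcal/mol between the minima at the two ends of the path, in electronic energy at B3LYP-D3(BJ)/def2-SVP in the gas phase. Our other zero gives a reaction energy that comes to -26.7 kcal/mol between the separate, relaxed molecules of the two sides, in electronic energy at ωB97M-V/def2-TZVP//B3LYP-D3(BJ)/def2-SVP in the gas phase. The blind forecast of -25.0 kcal/mol for the reaction energy in electronic energy between the separate, relaxed molecules of the two sides at ωB97M-V/def2-TZVP//B3LYP-D3(BJ)/def2-SVP in the gas phase came out 1.7 kcal/mol too high, which counts as a hit.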